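`[H]/N=[C:6](/C)[C:9](C)(C)[N:3]=[C:5]=O`

The bonds to be made and broken join the labelled atoms C5, C6, C9 and N3 of `[H]/N=[C:6](/C)[C:9](C)(C)[N:3]=[C:5]=O>>[H]/N=[C:6](/C)[N:3]1[C:5](=O)[C:9]1(C)C`. In this step a carbon-carbon bond forms, a carbon-nitrogen bond forms, a carbon-carbon bond breaks and a carbon-nitrogen double bond becomes a single bond; the steps of its class, steps that start from one molecule, taken from a public data set and computed anew, all share this pattern of bonds between the same elements. Of a structure only the changing bonds, and which of them have an atom in common, decide on membership; 10 non-hydrogen atoms is the largest member's size. The reactant is one open-chain molecule that carries an isocyanate group and an imine group with a hydrogen on its nitrogen. C9 is a quaternary carbon: it bears two methyl groups, the isocyanate nitrogen N3 and the imine carbon C6. C6 bears a methyl group and is double-bonded to the imine nitrogen. N3 is double-bonded to C5, and C5 is double-bonded to the oxygen atom of the isocyanate group. C9-C6 breaks and C6-N3 forms, and C9-C5 forms and N3-C5 drops to a single bond. At the saddle point the reacting atoms form a ring of four atoms: C5, C6, C9 and N3. New in the product is a three-membered ring of N3, C5 and C9, an aziridinone: C5 is its carbonyl carbon, C9 bears the two methyl groups, and N3 bears C6, the carbon of an amidine group with a methyl group and a hydrogen-bearing nitrogen. Barriers from the minimum at the reactant end of the path, in electronic energy, in the gas phase, on geometries optimised at B3LYP-D3(BJ)/def2-SVP. From B3LYP/def2-SVP to B3LYP-D3(BJ)/def2-SVP this step's barrier goes from 90.6 kcal/mol to 90.0 kcal/mol: by -0.6 kcal/mol. Over 101 steps of the class, computed alike, that change has a median of -0.6 kcal/mol; its middle eight tenths run from -1.7 kcal/mol to 0.0 kcal/mol: this step lies inside that span. Here the allowance outweighs the class's median move, -0.6 kcal/mol; for a next step computed alike expect the barrier at B3LYP-D3(BJ)/def2-SVP within 1.1 kcal/mol of its barrier at B3LYP/def2-SVP plus the class's median: it held in eight of ten or more of these steps. This step's own barriers, 90.6 kcal/mol at B3LYP/def2-SVP and 90.0 kcal/mol at B3LYP-D3(BJ)/def2-SVP, differ by 0.6 kcal/mol; adding the median gives 90.0 kcal/mol and leaves 0.0 kcal/mol: within the allowance. This step is one of the 101 steps counted.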